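Student: If I take one saddle point and work out its barrier at several levels of theory, how far apart do the numbers lie?

Tutor: Begin with the ring of atoms in which the bonds change, and for that we need the reaction as drawn: `N#Cc1cccc([C:5]#[N+:8][O-:3])c1.[CH:2]#[CH:7]>>N#Cc1cccc(-[c:5]2[n:8][o:3][cH:7][cH:2]2)c1`. As drawn, from left to right, this step is a 1,3-dipolar cycloaddition of a nitrile oxide to an alkyne. On the left, the nitrile oxide end of `N#Cc1cccc([C:5]#[N+:8][O-:3])c1` runs C5, N8, O3, with a positive formal charge on N8 and a negative one on O3. The partner `[CH:2]#[CH:7]` brings C2 and C7, joined by a triple bond. Two bonds form: C5-C2 and O3-C7. At the saddle point the reacting atoms form a ring of five atoms, which runs C5, N8, O3, C7, C2 and back to C5. C5-N8 and C2-C7, both drawn triple on the left, stand in a ring on the right. In the product `N#Cc1cccc(-[c:5]2[cH:2][cH:7][o:3][n:8]2)c1` the five-membered ring carries the benzene ring on C5, and the cyano group on that benzene ring is drawn alike on both sides.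

Now to your question. The saddle point and the minima on both sides were optimised at B3LYP-D3(BJ)/def2-SVP. Every other level here is a single point on those structures: the geometries stay as they are, and the energy alone is worked out anew. How high is the barrier at the level of the optimisation? What does each of the other levels give? And how far does each of them lie from the level of the optimisation?

What follows is electronic energy at B3LYP-D3(BJ)/def2-SVP in the gas phase, with each barrier counted from the separated molecules, wherever nothing else is named. The level of the optimisation itself yields a barrier of 10.0 kcal/mol at B3LYP-D3(BJ)/def2-SVP in the gas phase, in electronic energy, above the separated molecules. A single point that changes the basis set alone yields a barrier of 12.0 kcal/mol at B3LYP-D3(BJ)/def2-TZVP//B3LYP-D3(BJ)/def2-SVP in the gas phase, in electronic energy, above the separated molecules. The next single point brings in another functional and another basis set, and it yields a barrier of 13.4 kcal/mol at M06-2X/6-31G(d)//B3LYP-D3(BJ)/def2-SVP in the gas phase, in electronic energy, above the separated molecules. The last one brings in a third functional, and it yields a barrier of 15.8 kcal/mol at ωB97X-D/def2-TZVP//B3LYP-D3(BJ)/def2-SVP in the gas phase, in electronic energy, above the separated molecules.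

Now the reaction energies, taken in the same sequence of levels. For the step as a whole, with its two new bonds and its new ring, the level of the optimisation yields a -83.9 kcal/mol reaction energy at B3LYP-D3(BJ)/def2-SVP in the gas phase, in electronic energy, between the separate, relaxed molecules of the two sides. Next stands a -78.1 kcal/mol reaction energy at B3LYP-D3(BJ)/def2-TZVP//B3LYP-D3(BJ)/def2-SVP in the gas phase, in electronic energy, between the separate, relaxed molecules of the two sides. Then comes a -91.5 kcal/mol reaction energy at M06-2X/6-31G(d)//B3LYP-D3(BJ)/def2-SVP in the gas phase, in electronic energy, between the separate, relaxed molecules of the two sides. The last entry is a -84.5 kcal/mol reaction energy at ωB97X-D/def2-TZVP//B3LYP-D3(BJ)/def2-SVP in the gas phase, in electronic energy, between the separate, relaxed molecules of the two sides.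

That leaves the distance of each barrier from the level of the optimisation, again in the same sequence. Going from B3LYP-D3(BJ)/def2-SVP to B3LYP-D3(BJ)/def2-TZVP//B3LYP-D3(BJ)/def2-SVP, in electronic energy in the gas phase, raises the barrier, counted from the separated molecules, by 2.0 kcal/mol. For the next level, going from B3LYP-D3(BJ)/def2-SVP to M06-2X/6-31G(d)//B3LYP-D3(BJ)/def2-SVP, in electronic energy in the gas phase, raises the barrier, counted from the separated molecules, by 3.4 kcal/mol. And for the last of them, going from B3LYP-D3(BJ)/def2-SVP to ωB97X-D/def2-TZVP//B3LYP-D3(BJ)/def2-SVP, in electronic energy in the gas phase, raises the barrier, counted from the separated molecules, by 5.8 kcal/mol.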